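Start with the structures. The reactant `C[CH:6]([CH3:5])CO[C:9](=[O:4])O` is a monoester of carbonic acid: the carbonyl carbon C9 carries the double-bonded oxygen O4, a hydroxyl group and the ester oxygen. That ester oxygen is tied through a methylene group to C6, a carbon that bears the hydrogen H6 and two methyl groups. One of these methyl groups is C5, and H5 is one of its hydrogens.

The product `[CH2:5]=[C:6](C)CO[CH:9](O)[OH:4]` has two hydrogens moved from the alkyl end to the carbonyl end. C6-H6 breaks and C9-H6 forms. C5-H5 breaks and O4-H5 forms. C6-C5 rises to a double bond, and C9-O4 drops to a single bond. In effect the isobutyl end hands a pair of hydrogens across to its own carbonyl group, leaving an alkene on one side and a carbon with two hydroxyl groups on the other. With labels the step is `C[CH:6](CO[C:9](O)=[O:4])[CH3:5]>>C[C:6](CO[CH:9](O)[OH:4])=[CH2:5]`.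

At the saddle point the reacting atoms form a ring of six atoms: C6, H6, C9, O4, H5 and C5. The saddle point and the minima on both sides of it were optimised at B3LYP-D3(BJ)/def2-SVP, and every other level is a single point on those geometries.

How high is the barrier for this double hydrogen transfer? What do the other levels say for the same saddle point? By how much does each differ from the geometry's own level?

A word on conventions: barriers are counted from the minimum at the reactant end of the path; unless something else is named they are given in electronic energy, in the gas phase, at B3LYP-D3(BJ)/def2-SVP. For this hydrogen transfer, the barrier in electronic energy above the minimum at the reactant end of the path in the gas phase, always with the saddle point and the minima on both sides as optimised at B3LYP-D3(BJ)/def2-SVP, comes to 82.6 kcal/mol at B3LYP-D3(BJ)/def2-SVP, 84.0 kcal/mol at B3LYP/def2-SVP, 87.3 kcal/mol at M06-2X/def2-TZVP and 86.2 kcal/mol at ωB97M-V/def2-TZVP.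

The energy of the product side gets the same treatment. The geometry's own level yields a reaction energy in electronic energy between the minima at the two ends of the path at B3LYP-D3(BJ)/def2-SVP in the gas phase that comes to 34.1 kcal/mol. Next in the series stands a reaction energy in electronic energy between the minima at the two ends of the path at B3LYP/def2-SVP//B3LYP-D3(BJ)/def2-SVP in the gas phase that comes to 34.0 kcal/mol. Then there is a reaction energy in electronic energy between the minima at the two ends of the path at M06-2X/def2-TZVP//B3LYP-D3(BJ)/def2-SVP in the gas phase that comes to 29.6 kcal/mol. The final entry is a reaction energy in electronic energy between the minima at the two ends of the path at ωB97M-V/def2-TZVP//B3LYP-D3(BJ)/def2-SVP in the gas phase that comes to 31.5 kcal/mol.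

Now the shifts, in the same order of levels. In electronic energy in the gas phase, the change from B3LYP-D3(BJ)/def2-SVP to B3LYP/def2-SVP//B3LYP-D3(BJ)/def2-SVP raises the barrier, counted from the minimum at the reactant end of the path, by 1.3 kcal/mol. In electronic energy in the gas phase, the change from B3LYP-D3(BJ)/def2-SVP to M06-2X/def2-TZVP//B3LYP-D3(BJ)/def2-SVP raises the barrier, counted from the minimum at the reactant end of the path, by 4.6 kcal/mol. In electronic energy in the gas phase, the change from B3LYP-D3(BJ)/def2-SVP to ωB97M-V/def2-TZVP//B3LYP-D3(BJ)/def2-SVP raises the barrier, counted from the minimum at the reactant end of the path, by 3.5 kcal/mol.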